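Let us start from the board: `C=C[C:9](C(=O)OC)=[N+:6]=[N-:2].N#CC[C:1]#[CH:3]>>C=C[C@:9]1(C(=O)OC)[N:6]=[N:2][C:1](CC#N)=[CH:3]1`. On C9, the carbon of the diazo group, sit the ester group and a vinyl group. Next to C9 stands N6, with N2 at the end of the chain. In the other molecule, C1 carries a methylene group that leads on to the cyano group, and C3, at the end of the alkyne, carries a hydrogen.

Two new bonds are drawn, C9-C3 and N2-C1. With them a ring of five atoms closes in the product, made up of C9, N6, N2, C1 and C3. C9-N6 drops to a single bond. C3-C1, triple in the alkyne, stands double in the product. As drawn, from left to right, this step is a 1,3-dipolar cycloaddition of a diazo compound to an alkyne.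

At the saddle point the reacting atoms form a ring of five atoms. The carbonyl group on C9 is s-trans there, its oxygen on the side of its bond to C9 away from the double bond C9-N6. The saddle point and the minima on both sides are optimised at B3LYP-D3(BJ)/def2-SVP, and every other level we name here is a single point on those structures.

How high is the barrier to this step? How far does that number differ from one level to the next? And what of the reaction energy?

From here on, unless something else is named, barriers are counted from the separated molecules and given in electronic energy, in the gas phase, at B3LYP-D3(BJ)/def2-SVP. Our starting number for the step is a 14.4 kcal/mol barrier above the separated molecules, in electronic energy at B3LYP-D3(BJ)/def2-SVP in the gas phase. Between its two sides the calculation has a -42.2 kcal/mol reaction energy between the separate, relaxed molecules of the two sides, in electronic energy at B3LYP-D3(BJ)/def2-SVP in the gas phase.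

Now we take B3LYP-D3(BJ)/def2-TZVP. The step comes out with a 17.3 kcal/mol barrier above the separated molecules, in electronic energy at B3LYP-D3(BJ)/def2-TZVP//B3LYP-D3(BJ)/def2-SVP in the gas phase. Across the step we find a -37.0 kcal/mol reaction energy between the separate, relaxed molecules of the two sides, in electronic energy at B3LYP-D3(BJ)/def2-TZVP//B3LYP-D3(BJ)/def2-SVP in the gas phase. From B3LYP-D3(BJ)/def2-SVP to B3LYP-D3(BJ)/def2-TZVP//B3LYP-D3(BJ)/def2-SVP the barrier, counted from the separated molecules, rises by 2.9 kcal/mol; both barriers are in electronic energy in the gas phase.

Next on the board stands B3LYP-D3(BJ)/6-31G(d). Here the step carries a 12.8 kcal/mol barrier above the separated molecules, in electronic energy at B3LYP-D3(BJ)/6-31G(d)//B3LYP-D3(BJ)/def2-SVP in the gas phase. For its two sides we write down a -45.9 kcal/mol reaction energy between the separate, relaxed molecules of the two sides, in electronic energy at B3LYP-D3(BJ)/6-31G(d)//B3LYP-D3(BJ)/def2-SVP in the gas phase. From B3LYP-D3(BJ)/def2-SVP to B3LYP-D3(BJ)/6-31G(d)//B3LYP-D3(BJ)/def2-SVP the barrier, counted from the separated molecules, falls by 1.6 kcal/mol; both barriers are in electronic energy in the gas phase.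

Then comes B3LYP/6-31G(d). The calculation assigns the step a 20.0 kcal/mol barrier above the separated molecules, in electronic energy at B3LYP/6-31G(d)//B3LYP-D3(BJ)/def2-SVP in the gas phase. Its two sides stand at a -38.5 kcal/mol reaction energy between the separate, relaxed molecules of the two sides, in electronic energy at B3LYP/6-31G(d)//B3LYP-D3(BJ)/def2-SVP in the gas phase. From B3LYP-D3(BJ)/def2-SVP to B3LYP/6-31G(d)//B3LYP-D3(BJ)/def2-SVP the barrier, counted from the separated molecules, rises by 5.6 kcal/mol; both barriers are in electronic energy in the gas phase. Outside that comparison, ωB97M-V/def2-TZVP, which benchmarks usually find more accurate, gives this step a barrier of 18.3 kcal/mol and a reaction energy of -46.0 kcal/mol on the same geometries.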